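Start with the groups at the reacting atoms, as drawn in `FC(F)(F)c1cs[c:8]([N:3]=[N+:4]=[N-:7])[n:9]1>>FC(F)(F)c1cs[c:8]2[n:3][n:4][n:7][n:9]12`: C8 carries the ring sulfur, the ring nitrogen N9 and an azide group, and N9 has as its other neighbour the ring carbon that bears the trifluoromethyl group. The step drawn here, read from left to right, is an azide-tetrazole ring closure. What is the reactant, then? It is `[N-:7]=[N+:4]=[N:3][c:8]1[n:9]c(C(F)(F)F)cs1`, a thiazole: a five-membered ring of sulfur, C8, N9 and two further carbons, one with the trifluoromethyl group and one with a hydrogen. Now look along the azide group. N3 sits on C8, N4 is the middle nitrogen with a formal plus charge, and N7 is the free end with a formal minus charge. Where does that end go? Read the two sides and you find N7 bonded to N9 on the right: N9-N7 is the one new bond, and the chain closes onto the ring nitrogen. Does anything break? As drawn, every atom keeps its neighbours, and the sulfur, the trifluoromethyl group and the carbon with the hydrogen stand outside the change. Write the right-hand side with localised bonds and you see that C8-N3 rises to a double bond and that C8-N9 and N3-N4 each drop to a single bond. What do you get? You get `FC(F)(F)c1cs[c:8]2[n:3][n:4][n:7][n:9]12`, with a new five-membered tetrazole ring of C8, N3, N4, N7 and N9, fused to the thiazole along C8-N9; N9 now bears three ring bonds, and the drawing carries no formal charge. Electronic energies in the gas phase, barriers from the reactant at its lowest located minimum; both levels on geometries from B3LYP-D3(BJ)/def2-SVP. -0.7 kcal/mol: by so much this step's barrier moves from B3LYP/def2-SVP, 27.1 kcal/mol, to B3LYP-D3(BJ)/def2-SVP, 26.4 kcal/mol. Its class, 355 steps computed alike, has a median of -0.6 kcal/mol for that change, with eight of ten from -1.0 kcal/mol to -0.5 kcal/mol: this step lies inside that span. Add the class's median to a barrier at B3LYP/def2-SVP: in eight of ten or more of these steps the sum lay within 0.4 kcal/mol of the barrier at B3LYP-D3(BJ)/def2-SVP; on a next step of the class allow for as much. Held against this step: the sum, 26.5 kcal/mol, lies 0.1 kcal/mol from the barrier at B3LYP-D3(BJ)/def2-SVP, 26.4 kcal/mol: inside the allowance.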